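How high is the barrier to turning this amide about its central bond? The question begins with the drawing: `O=[N+]([O-])c1ccc[c:7]([C:1]([NH:4][c:5]2c(Br)cc(Br)c[n:2]2)=[O:6])c1`. A nitrophenyl ring is bonded through C7 to the carbonyl carbon C1, which also carries O6 and N4. N4 carries H4 and C5 of a dibromopyridine ring, and within that ring C5 is bonded to the ring nitrogen N2. The moving part is C1-N4. What happens here is a turn around the bond from carbon to nitrogen in an N-aryl amide. Start and end are drawn alike, and no bond forms or breaks. The neural network potential OrbMol v2 gave both energies and geometries.

A forecaster read the drawing alone. It took the start for the usual extended amide, with C5 next to O6 and H4 pointing away, and the end for a folded form with the pyridine ring pushed against the nitrophenyl ring, which it judged to lie uphill. It reasoned that the bromine beside C5 already strained the start a little, and that in the folded form an edge-on ring, with a weak contact between N2 and an aromatic hydrogen near C7, softened the penalty. For the barrier it looked to the loss of overlap between the N4 lone pair and the carbonyl. It held that the electron-poor dibromopyridine ring competed for that lone pair, weakening the double-bond character of the start, and that the same ring could take up the freed lone pair at the saddle. The nitrobenzoyl group and the ortho bromine, it thought, pushed the barrier up only a little, and it foresaw the C1-N4 axis stretching as the partial double bond was lost.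

The calculation now takes up each of these claims. The potential stands in for ωB97M-V with def2-TZVPD. The side of O6 is held by C5 at the outset and by H4 at the finish. The energies come next. Numbers mean gas-phase electronic energy, measured from the starting form. The path passes through a saddle point 7.1 kcal/mol above the start. A single starting conformer stands behind the barrier. On the barrier the forecaster gave 15.0 kcal/mol, which is 7.9 kcal/mol too high. The end lies 1.4 kcal/mol below the start. On the end minus the start the forecaster offered 3.5 kcal/mol, which is 4.9 kcal/mol too high. The end then faces a return barrier of 8.5 kcal/mol.

The geometry carries the remaining claim of the forecast. At the top C1-N4 comes to 1.45 Å; it is 1.39 Å at the outset and 1.39 Å at the finish. The guess for the axis at the saddle point, 1.44 Å, ended up 0.01 Å too short. Two torsions trace the turn itself. The torsion angle O6-C1-N4-H4 reads 78° at the top, against about 160° at the outset and about 10° at the finish. The torsion O6-C1-N4-C5 is about -5° at the outset, -61° at the top and about -150° at the finish. At the top both groups on N4 lean toward O6, one on each face of the carbonyl plane. The total of the bond angles around N4 reads about 345° at the top, against 358° at the outset and 358° at the finish. The rest of the motion lies in the two rings. A turn about N4-C5 comes with the motion: the tilt about N4-C5, counted from flat, goes from about 35° at the outset to about 30° at the top and to about 20° at the finish. The group joined through C1-C7 turns as well, and C1-C7 runs from 1.50 Å through 1.49 Å at the top to 1.50 Å. A last remark concerns the path itself. Just one of the two ways over the top was computed.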